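`COC(OC)[CH2:7][OH:1].C/[CH:4]=[N:5]/C>>COC(OC)[CH:7]=[O:1].C[CH2:4][NH:5]C`

`Fc1ccccc1[CH2:7][OH:1].C/[CH:4]=[N:5]/C>>Fc1ccccc1[CH:7]=[O:1].C[CH2:4][NH:5]C`

Read from left to right, both reactions drawn here are of one class: each is an uncatalysed transfer of two hydrogens from an alcohol to an imine.

One group is swapped between the two structures, the one on C7: the dimethoxymethyl member has a carbon bearing two methoxy groups there, and the 2-fluorophenyl member has a benzene ring with fluorine on the ring carbon adjacent to the one bonded to C7. Note the position: the group sits directly on C7, an atom where a bond breaks. C7 is the alcohol carbon, holding O1, H7 and one unnamed hydrogen, and O1 carries H1. The partner is the same imine in both members: C4 is double-bonded to N5, C4 also has a methyl group and a hydrogen, and N5 has a methyl group.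

The bond changes are the same for both members. H7-C7 and O1-H1 break; H7-C4 and H1-N5 form. C7-O1 rises to a double bond, and C4-N5 drops to a single bond. Products: an aldehyde with C7 as its carbonyl carbon, the swapped group still attached, plus a secondary amine, the same one in both members. In that amine N5 holds the former H1, a methyl group and an ethyl group, and C4 of the ethyl group now carries H7.

The numbers compared are barriers at B3LYP-D3(BJ)/def2-SVP in the gas phase; the geometries come from B3LYP-D3(BJ)/def2-SVP for both kinds of energy, the harmonic frequencies from the same level; gaps of 1.0 kcal/mol or less are left uncalled; the two barriers have the same kind of zero: the separated molecules; 298.15 K and 1 atm, ideal gas, are the conditions of the free energies; from two separated molecules a barrier in free energy also counts the free motion that is lost when the two move as one at the saddle point, which the electronic energy leaves out.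

The barriers in electronic energy are 18.9 kcal/mol for the dimethoxymethyl member and 15.6 kcal/mol for the 2-fluorophenyl member; the gap is 3.3 kcal/mol, and the lower barrier is the 2-fluorophenyl member's.

For the dimethoxymethyl member the barrier in free energy is 29.9 kcal/mol, for the 2-fluorophenyl member it is 26.2 kcal/mol; between the two lies a gap of 3.7 kcal/mol, the 2-fluorophenyl member being the lower.

The change from electronic energy to free energy moves the dimethoxymethyl member's barrier by +11.0 kcal/mol and the 2-fluorophenyl member's by +10.6 kcal/mol; the 2-fluorophenyl member's barrier less the dimethoxymethyl member's makes a gap of -3.3 kcal/mol before the change and of -3.7 kcal/mol after, a move of 0.4 kcal/mol.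

For the 166 pairs counted in this class, which 154 reactions make up, 10.4 kcal/mol is the median size of a barrier's move and 0.5 kcal/mol that of a gap's; eight of ten gaps move by 0.9 kcal/mol or less; counted over the 95 pairs whose gap is called in electronic energy: the same order in free energy in 77, the other order in none, too close to call in 18; this pair is among those counted.

If a further pair of this class is in question, take the gap in electronic energy as the estimate of the gap in free energy, usually to within 0.9 kcal/mol; the barriers themselves move at least twice as far: 10.4 kcal/mol in the median against 0.5 kcal/mol; these numbers are on the change of the kind of energy alone, not on how true the harmonic treatment is.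

This pair's gap moves by 0.4 kcal/mol, within the allowance of 0.9 kcal/mol; and the order stands: the lower barrier is the 2-fluorophenyl member's in electronic energy and in free energy.

How often such an estimate holds was counted on some computed cases of the class; for further cases it may hold less often.

B3LYP-D3(BJ)/def2-SVP puts the electronic barriers too low: on the same geometries ωB97M-V/def2-TZVP gives 29.5 kcal/mol for the dimethoxymethyl member and 26.0 kcal/mol for the 2-fluorophenyl member.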